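Let us put the step on the board: `C[CH2:7][OH:5].C[C:6](C)=[N:2]c1cccc(F)c1>>C[CH:7]=[O:5].C[CH:6](C)[NH:2]c1cccc(F)c1`. We look at the left side first. C7 carries a methyl group, H7 and O5, and O5 carries H5. C6 carries two methyl groups and is drawn double to N2, and N2 carries a benzene ring with a fluorine meta to the nitrogen. Now we read across to the right side. Both moving hydrogens start on the alcohol, H7 on carbon and H5 on oxygen, and both end on the imine partner, H7 on carbon and H5 on nitrogen. The bonds H7-C7 and O5-H5 break, and H7-C6 and H5-N2 form. C7-O5 rises to a double bond, and C6-N2 drops to a single bond.

As drawn, from left to right, this step is an uncatalysed transfer of two hydrogens from an alcohol to an imine.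

One saddle point links the two sides, and we want to talk about its height. How high is it? How far does the number move when we keep the geometries and change the level? How far does it move when a continuum takes the place of the gas phase? And where does the step end up?

For now, unless the sentence names something else, read every energy as electronic energy at ωB97M-V/def2-TZVP on geometries from B3LYP-D3(BJ)/def2-SVP in the gas phase and every barrier as measured from the separated molecules. On that footing, the step carries a barrier of 29.3 kcal/mol above the separated molecules, in electronic energy at ωB97M-V/def2-TZVP//B3LYP-D3(BJ)/def2-SVP in the gas phase.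

Now we hold the geometries still and go through the levels. Side by side, the barrier in electronic energy above the separated molecules in the gas phase, always with the saddle point and the minima on both sides as optimised at B3LYP-D3(BJ)/def2-SVP, comes to 17.7 kcal/mol at B3LYP-D3(BJ)/def2-SVP, 29.1 kcal/mol at M06-2X/6-311+G(d,p), 29.6 kcal/mol at M06-2X/def2-TZVP, 22.1 kcal/mol at PBE0-D3(BJ)/def2-TZVP and 29.3 kcal/mol at ωB97M-V/def2-TZVP. Let us take the shifts one at a time, each against the level that supplied the geometries. To begin, from B3LYP-D3(BJ)/def2-SVP to M06-2X/6-311+G(d,p)//B3LYP-D3(BJ)/def2-SVP the barrier, counted from the separated molecules, rises by 11.4 kcal/mol; both barriers are in electronic energy in the gas phase. Next, from B3LYP-D3(BJ)/def2-SVP to M06-2X/def2-TZVP//B3LYP-D3(BJ)/def2-SVP the barrier, counted from the separated molecules, rises by 11.9 kcal/mol; both barriers are in electronic energy in the gas phase. Then, from B3LYP-D3(BJ)/def2-SVP to PBE0-D3(BJ)/def2-TZVP//B3LYP-D3(BJ)/def2-SVP the barrier, counted from the separated molecules, rises by 4.4 kcal/mol; both barriers are in electronic energy in the gas phase.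

One last set of shifts remains, and we take it in two pairs. In the calculation, at B3LYP-D3(BJ)/def2-SVP, in electronic energy, a conductor-like polarizable continuum model of acetonitrile in place of the gas phase raises the barrier, counted from the separated molecules, by 1.8 kcal/mol. Alongside it, at B3LYP-D3(BJ)/def2-SVP, in electronic energy, the SMD (solvation model based on density) continuum model of acetonitrile in place of the gas phase raises the barrier, counted from the separated molecules, by 1.9 kcal/mol. Then comes the second pair. Here, at B3LYP-D3(BJ)/def2-SVP, in electronic energy, a conductor-like polarizable continuum model of toluene in place of the gas phase raises the barrier, counted from the separated molecules, by 1.1 kcal/mol. Beside that, at B3LYP-D3(BJ)/def2-SVP, in electronic energy, the SMD (solvation model based on density) continuum model of toluene in place of the gas phase raises the barrier, counted from the separated molecules, by 1.3 kcal/mol.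

That leaves the far end of the path. The step ends on a -6.1 kcal/mol reaction energy between the minima at the two ends of the path, in electronic energy at B3LYP-D3(BJ)/def2-SVP in the gas phase. It also shows a -5.5 kcal/mol reaction energy between the minima at the two ends of the path, in electronic energy at ωB97M-V/def2-TZVP//B3LYP-D3(BJ)/def2-SVP in the gas phase.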